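`C1C[C:5]([CH:2]=[CH2:8])=[CH:1]C1.O=[N+]([O-])[C:7]#[C:9]C(F)(F)F`

I start with the ring of six atoms in which the bonds change: C1, C5, C2, C8, C9 and C7. Here is the step as drawn: `C1C[C:5]([CH:2]=[CH2:8])=[CH:1]C1.O=[N+]([O-])[C:7]#[C:9]C(F)(F)F>>O=[N+]([O-])[C:7]1=[C:9](C(F)(F)F)[CH2:8][CH:2]=[C:5]2CCC[C@@H:1]21`.

On the left, C1 and C5 share a double bond in the five-membered ring. C5 also carries the vinyl arm, made of C2 and C8. In the other partner, C7 bears the nitro group, C9 bears the trifluoromethyl group, and a triple bond joins them. I read the changes off the drawing. C8-C9 forms. C1-C7 forms. C2-C5 rises to a double bond. C8-C2 drops to a single bond. C5-C1 drops to a single bond. C9-C7 ends as a double bond.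

The step drawn here, read from left to right, is a Diels-Alder reaction with an alkyne as the dienophile.

I now have one saddle point to think about. How high is it? How many numbers can I call its barrier? I settle my convention now: the level is ωB97M-V/def2-TZVP//B3LYP-D3(BJ)/def2-SVP in the gas phase, the energies are given in electronic energy and a barrier is counted from the separated molecules, unless something else is named. On that footing, the saddle point stands at a 6.0 kcal/mol barrier above the separated molecules, in electronic energy at ωB97M-V/def2-TZVP//B3LYP-D3(BJ)/def2-SVP in the gas phase.

Now I walk through the kinds of energy, one at a time. Zero-point energy comes in, and I write down a 7.0 kcal/mol barrier above the separated molecules, in electronic energy with zero-point energy at ωB97M-V/def2-TZVP//B3LYP-D3(BJ)/def2-SVP in the gas phase.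

The enthalpy of activation is the enthalpy of the saddle point minus the enthalpy of the separated molecules. For this step I get a 6.6 kcal/mol barrier above the separated molecules, in enthalpy at ωB97M-V/def2-TZVP//B3LYP-D3(BJ)/def2-SVP in the gas phase.

Free energy is next, and the step has a 21.0 kcal/mol barrier above the separated molecules, in free energy (harmonic, 1 atm) at ωB97M-V/def2-TZVP//B3LYP-D3(BJ)/def2-SVP in the gas phase. On the shift alone, going from electronic energy to free energy (harmonic, 1 atm) at B3LYP-D3(BJ)/def2-SVP in the gas phase raises the barrier, counted from the separated molecules, by 15.0 kcal/mol.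

Low modes are the next thing I touch. With the treatment after Grimme, I note a 21.5 kcal/mol barrier above the separated molecules, in free energy (low modes after Grimme, 1 atm) at ωB97M-V/def2-TZVP//B3LYP-D3(BJ)/def2-SVP in the gas phase.

Then comes the standard state. I keep the harmonic modes and take a 19.1 kcal/mol barrier above the separated molecules, in free energy (harmonic, 1 M) at ωB97M-V/def2-TZVP//B3LYP-D3(BJ)/def2-SVP in the gas phase. I switch to the Grimme low modes and take a 19.6 kcal/mol barrier above the separated molecules, in free energy (low modes after Grimme, 1 M) at ωB97M-V/def2-TZVP//B3LYP-D3(BJ)/def2-SVP in the gas phase.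

Where does the step lead? The step ends with a reaction energy that comes to -77.2 kcal/mol between the minima at the two ends of the path, in electronic energy at B3LYP-D3(BJ)/def2-SVP in the gas phase. The ring closure ends with a reaction energy that comes to -81.0 kcal/mol between the minima at the two ends of the path, in electronic energy at ωB97M-V/def2-TZVP//B3LYP-D3(BJ)/def2-SVP in the gas phase.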